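I start at the reactant end of the path and read the two partners as drawn. The whole step is `C=CC[N:4]=[N+:8]=[N-:2].CS(=O)(=O)/[CH:5]=[CH:7]/C>>C=CC[N:4]1[N:8]=[N:2][C@@H:7](C)[C@@H:5]1S(C)(=O)=O`. As drawn, from left to right, this step is a 1,3-dipolar cycloaddition of an azide to an alkene.

I take the azide. N4 carries the allyl arm, N8 is the middle nitrogen with the formal plus charge, and N2 is the terminal nitrogen with the formal minus charge. Now the alkene. C5 carries the methylsulfonyl group, C7 carries the methyl group, and a double bond joins the two carbons.

I count what has to change. Two bonds form, N4-C5 and N2-C7. N4 ends up bonded to C5, and N2 ends up bonded to C7, so the azide's three nitrogens and the two alkene carbons close a ring of five atoms. The ring runs N4, N8, N2, C7, C5 and back to N4. C5-C7 drops to a single bond. N4-N8 drops to a single bond. The sulfonyl group stays on C5, the methyl group stays on C7, and the allyl arm stays on N4. The double bond at the end of the allyl arm stands on both sides of the arrow, so I leave it aside.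

That is the drawing done, and now I need numbers. Two conventions come with them. The level is B3LYP-D3(BJ)/def2-SVP in the gas phase, the energies are given in electronic energy and a barrier is counted from the complex of the two partners, unless something else is named. The bond orders are of Wiberg's kind, in the IAO basis.

I watch N4-C5 and N2-C7. The point at 1% of the stretch of the path in which the bonds change has an electronic energy at B3LYP-D3(BJ)/def2-SVP in the gas phase of 7.6 kcal/mol above the complex of the two partners, with 2.53 Å for N4-C5 (bond order 0.06), 2.60 Å for N2-C7 (0.06). The path has a single stage.

Where does the transition state lie? The transition state lies at 50% of the stretch of the path in which the bonds change. How far have the bond changes come there? Judged by how far the bond changes have come, the transition state is early. How high is the barrier? The calculation gives a 19.4 kcal/mol barrier at B3LYP-D3(BJ)/def2-SVP in the gas phase, in electronic energy, above the complex of the two partners. Beside it stands a 23.5 kcal/mol barrier at ωB97M-V/def2-TZVP//B3LYP-D3(BJ)/def2-SVP in the gas phase, in electronic energy, above the complex of the two partners.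

I go on along the path, past the saddle point. The atoms to watch are still N4, C5, N2 and C7. The point at 99% of the stretch of the path in which the bonds change has an electronic energy at B3LYP-D3(BJ)/def2-SVP in the gas phase of 8.9 kcal/mol below the complex of the two partners, with 1.56 Å for N4-C5 (bond order 0.94), 1.52 Å for N2-C7 (0.95). The point at 99% of that stretch is not the path's end: its energy stands 9.8 kcal/mol above the minimum at the product end of the path. The step comes out with a -18.7 kcal/mol reaction energy at B3LYP-D3(BJ)/def2-SVP in the gas phase, in electronic energy, between the minima at the two ends of the path.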